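The groups on the reacting atoms can be read straight off the drawing: `C[c:4]1[n:3][n:5][cH:10][n:6][n:7]1.CO[C:11]#[CH:9]>>CO[C:11]1=[CH:9][C@:4]2(C)[N:3]=[N:5][C@H:10]1[N:6]=[N:7]2`. The step drawn here, read from left to right, is a Diels-Alder reaction of an azine with an alkyne. The azine is a six-membered ring of four nitrogens and two carbons, with the pairs N3, N5 and N6, N7 lying between C4 and C10. C4 carries a methyl group and C10 a hydrogen. The alkyne is a terminal one: C11 carries a methoxy group through its oxygen, and C9 carries a hydrogen. Two bonds form, C4-C9 and C10-C11, and C9-C11 drops to a double bond. Inside the azine ring, C4-N3, C4-N7, N5-C10 and N6-C10 each drop to a single bond, while N3-N5 and N7-N6 each rise to a double bond. What is new in the product is a bicyclic cage: C4 and C10 are now bridgeheads, each bearing three ring bonds, linked by three bridges of two atoms each, two of nitrogen and one of carbon. The geometries come from B3LYP-D3(BJ)/def2-SVP; the barriers, electronic energies in the gas phase, count from the separated molecules. This step's barrier reads 20.6 kcal/mol at B3LYP/def2-SVP and 13.0 kcal/mol at B3LYP-D3(BJ)/def2-SVP, a move by -7.6 kcal/mol. In its class the 182 steps computed alike have a median move of -9.1 kcal/mol; between -10.9 kcal/mol and -7.2 kcal/mol fall eight of ten moves: this step lies inside that span. The barrier at B3LYP-D3(BJ)/def2-SVP of a next step computed alike is estimated by its barrier at B3LYP/def2-SVP with the class's median added, give or take 1.9 kcal/mol: the sum lay that near in eight of ten or more of the steps counted. If nothing is added, this step's barrier at B3LYP/def2-SVP is 7.6 kcal/mol off the one at B3LYP-D3(BJ)/def2-SVP; the sum comes to 11.5 kcal/mol with the median, 1.5 kcal/mol away: within the allowance. This step belongs to the 182 steps counted.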